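`C[C:1]1=[CH:8][CH2:3][S:10](=O)(=O)[CH2:5][CH:9]=[C:6]1c1ncco1>>C/[C:1]([CH:8]=[CH2:3])=[C:6](\c1ncco1)[CH:9]=[CH2:5].O=[S:10]=O`

`C[C:1]1=[CH:8][CH2:3][S:10](=O)(=O)[CH2:5][CH:9]=[C:6]1C#N>>C/[C:1]([CH:8]=[CH2:3])=[C:6](\C#N)[CH:9]=[CH2:5].O=[S:10]=O`

The two reactions drawn here belong to one class: read from left to right, each is a cheletropic loss of sulfur dioxide from a 2,7-dihydrothiepine 1,1-dioxide to a hexa-1,3,5-triene whose middle double bond is cis along the chain.

The one change between the two structures sits on C6: the oxazol-2-yl member carries a five-membered oxazole ring there, joined through the carbon that lies between its oxygen and its nitrogen, and the cyano member carries a cyano group. Everything else in the two starting molecules is drawn alike. Each is a seven-membered ring of six carbons and one sulfur, and the sulfur bears two oxygens. Walking round the ring from the sulfur, you meet S10, C3, C8, C1, C6, C9, C5 and then S10 again. C3 and C5 are the methylene carbons on either side of the sulfur, C1 and C8 share a double bond, C6 and C9 share another, and C1 carries a methyl group.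

In both members two bonds break, C3-S10 and C5-S10, and S10 leaves with its two oxygens. C3-C8, C1-C6 and C9-C5 each rise to a double bond, while C8-C1 and C6-C9 each drop to a single bond. C6 stands on neither breaking bond: the changed group sits two bonds away from C5, on an atom whose two ring bonds both change order. The products are sulfur dioxide and an open chain of six carbons, running C3, C8, C1, C6, C9, C5, with three double bonds, the methyl group on C1 and the changed group on C6.

The zero of both barriers is the reactant at its lowest located minimum; which barrier is the lower is said only for gaps over 1.0 kcal/mol; the barriers are given at B3LYP-D3(BJ)/def2-SVP, in the gas phase, all of them; each structure is optimised at B3LYP-D3(BJ)/def2-SVP, and the harmonic frequencies are computed on it at the same level; a free energy here means 298.15 K and an ideal gas at 1 atm for every molecule.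

The oxazol-2-yl member's barrier stands at 22.7 kcal/mol and the cyano member's at 21.3 kcal/mol in electronic energy; the gap is 1.4 kcal/mol, and the lower barrier is the cyano member's.

For the oxazol-2-yl member the barrier in free energy is 17.1 kcal/mol, for the cyano member it is 16.4 kcal/mol: 0.7 kcal/mol apart, and so too close to call.

Between electronic energy and free energy the two barriers move by -5.6 kcal/mol (the oxazol-2-yl member) and -4.9 kcal/mol (the cyano member); with its sign, as the cyano member's barrier less the oxazol-2-yl member's, the gap reads -1.4 kcal/mol and then -0.7 kcal/mol: a move of 0.7 kcal/mol.

Taking the counted pairs of the class together, 128 pairs of 92 reactions, a barrier's move has a median size of 4.3 kcal/mol, a gap's move one of 0.4 kcal/mol, and eight of ten gaps move by no more than 0.8 kcal/mol; among the 67 pairs with a called gap in electronic energy the order is the same in free energy for 53, the other way round for none and too close to call for 14; this pair is one of those counted.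

If a further pair of this class is in question, carry the gap over from electronic energy to free energy unchanged and allow 0.8 kcal/mol, which covers eight cases of ten; against a gap's 0.4 kcal/mol, a barrier's own median move is 4.3 kcal/mol: twice as much or more; how true the harmonic treatment is lies outside these numbers.

The gap of this pair moves by 0.7 kcal/mol, which lies within the 0.8 kcal/mol that covers eight cases of ten; and the order that is called in electronic energy cannot be called in free energy.

How often such an estimate holds was counted on some computed cases of the class; for further cases it may hold less often.

The electronic barriers are better taken from ωB97M-V/def2-TZVP, which on the same geometries gives 40.0 kcal/mol for the oxazol-2-yl member and 37.7 kcal/mol for the cyano member.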